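A: In `COC[C:3]1=[CH:8][CH2:9][S:1](=O)(=O)[C@H:2]1c1ccccc1>>COC/[C:3]([CH:8]=[CH2:9])=[CH:2]/c1ccccc1.O=[S:1]=O` the bonds that have to break are C9-S1 and C2-S1. Every atom pair joined in the products is already joined in the ring.

B: Read the ring for me. Which atoms close it?

A: Five atoms: S1, C2, C3, C8 and C9. S1 carries two oxygens and is bonded to C2 and C9. C2 carries the phenyl group and a hydrogen, and it is a stereocentre. C3 carries the methoxymethyl group and has its double bond to C8. C9 is a methylene group between C8 and S1.

B: So both bonds to sulfur belong to the ring. C2 stands next to C3 and C9 stands next to C8, the two ends of the double bond.

A: Right. Taking sulfur out leaves a chain of four carbons, C2, C3, C8 and C9, and the sulfur leaves with its two oxygens as `O=S=O`.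

B: What happens to the bonds in that chain?

A: C3-C2 rises to a double bond, C9-C8 rises to a double bond, and C8-C3 drops to a single bond. The product is the diene `C=C/C(=C\c1ccccc1)COC`.

B: And C2, with its stereocentre?

A: In the diene C2 is a doubly bonded carbon that carries the phenyl group and a hydrogen, so the stereocentre is gone. The methoxymethyl group remains on C3.

B: Do both carbon-sulfur bonds go in one step?

A: Yes. C9-S1 and C2-S1 break in the same step, across one saddle point between the ring and the two products.

B: How high is that saddle point?

A: No structure was relaxed in a solvent: each number there rests on single points at the gas-phase geometries and is set against the gas phase; energies are electronic, at B3LYP-D3(BJ)/def2-SVP, the barrier counted from the minimum at the reactant end of the path; 0.5 kcal/mol or less counts as about the same.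

A: The calculation gives this step a barrier of 17.2 kcal/mol in the gas phase.

B: With the conductor-like model, acetonitrile raises the barrier by 2.5 kcal/mol; toluene raises it by 1.5 kcal/mol.

A: With SMD, acetonitrile raises the barrier by 2.5 kcal/mol; toluene raises it by 1.3 kcal/mol.

B: The conductor-like model and SMD lie within 0.5 kcal/mol of each other in the barrier, for each solvent.

A: By charge is meant the IAO charge.

A: The labelled atoms are S1, C2, C3, C8 and C9 of the ring as drawn: C9-S1 and C2-S1 break, C9-C8 and C3-C2 rise to double bonds, and C8-C3 drops to a single bond.

B: At the transition state the labelled atoms bear 0.65 e less charge, signs aside, than at the reactant end of the path.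

A: Of every 100 of the 7,221 steps computed alike whose labelled atoms bear over 0.10 e less charge, signs aside, at the transition state, acetonitrile in the conductor-like model lowers the barrier in 31, leaves it about the same in 37 and raises it in 32: this step is one of the 32 with the higher barrier; in SMD acetonitrile raises this step's barrier. This step's gas-phase barrier is better taken from ωB97M-V/def2-TZVP, which on the same geometries gives 33.8 kcal/mol.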